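Start with the structure, `C[C:1]1([CH2:3][CH3:4])[N:6]=[N:9]1`. C1 is the only carbon of a three-membered ring, and its two ring partners are N6 and N9, joined to each other by a double bond. C1 also carries a methyl group and an ethyl group. In the ethyl group, C3 is the methylene carbon bonded to C1, and C4 is the terminal carbon that holds H4.

The products are `C[C:1]1=[N:6][NH:9]1` and `[CH2:4]=[CH2:3]`. Reading one side against the other shows what has to happen. H4 leaves the end of the ethyl chain: C4-H4 breaks and N9-H4 forms. The chain comes off the ring: C1-C3 breaks. C3-C4 rises to a double bond, and this pair of carbons departs as ethene. In the ring, C1-N6 rises to a double bond and N6-N9 drops to a single bond. The three-membered ring stays closed, now with the hydrogen on N9. At the saddle point the reacting atoms form a ring of five atoms.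

All of this is one step. The saddle point and the minima on both sides of it were optimised at B3LYP-D3(BJ)/def2-SVP, and the other levels are single points on those geometries.

Two questions are open for anyone who wants to quote a number for this step. How high is the climb from the reactant to the saddle point? How many kilocalories does that figure move when another level is put on the same set of structures?

To fix the terms before any number appears, energies are given in electronic energy at B3LYP-D3(BJ)/def2-SVP in the gas phase, unless something else is named, and a barrier is counted from the minimum at the reactant end of the path.

For the climb the calculation gives a 67.0 kcal/mol barrier in electronic energy above the minimum at the reactant end of the path at B3LYP-D3(BJ)/def2-SVP in the gas phase. With the next functional it gives a 71.9 kcal/mol barrier in electronic energy above the minimum at the reactant end of the path at M06-2X/def2-TZVP//B3LYP-D3(BJ)/def2-SVP in the gas phase. With the third it gives a 73.3 kcal/mol barrier in electronic energy above the minimum at the reactant end of the path at ωB97M-V/def2-TZVP//B3LYP-D3(BJ)/def2-SVP in the gas phase.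

The energy of the step from end to end comes next. At the geometry's own level the calculation gives a reaction energy of 44.5 kcal/mol in electronic energy between the minima at the two ends of the path at B3LYP-D3(BJ)/def2-SVP in the gas phase. The second level gives a reaction energy of 44.2 kcal/mol in electronic energy between the minima at the two ends of the path at M06-2X/def2-TZVP//B3LYP-D3(BJ)/def2-SVP in the gas phase. The third gives a reaction energy of 43.6 kcal/mol in electronic energy between the minima at the two ends of the path at ωB97M-V/def2-TZVP//B3LYP-D3(BJ)/def2-SVP in the gas phase.

That leaves the shifts of the barrier, in the same order of levels. According to the calculation, going from B3LYP-D3(BJ)/def2-SVP to M06-2X/def2-TZVP//B3LYP-D3(BJ)/def2-SVP, in electronic energy in the gas phase, raises the barrier, counted from the minimum at the reactant end of the path, by 4.9 kcal/mol. Likewise, going from B3LYP-D3(BJ)/def2-SVP to ωB97M-V/def2-TZVP//B3LYP-D3(BJ)/def2-SVP, in electronic energy in the gas phase, raises the barrier, counted from the minimum at the reactant end of the path, by 6.3 kcal/mol.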